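`CC[C@:6]12O[C@H:2]([CH:4]=[CH:3]1)[C:5](C(F)(F)F)=[C:7]2C(F)(F)F>>CC[c:6]1o[cH:2][c:5](C(F)(F)F)[c:7]1C(F)(F)F.[CH:3]#[CH:4]`

`Fc1cccc([C@:6]23O[C@H:2]([CH:4]=[CH:3]2)[C:5](C(F)(F)F)=[C:7]3C(F)(F)F)c1>>Fc1cccc(-[c:6]2o[cH:2][c:5](C(F)(F)F)[c:7]2C(F)(F)F)c1.[CH:3]#[CH:4]`

Each of the two reactions drawn here, read from left to right, is a retro-Diels-Alder loss of an alkyne from a 7-oxanorbornadiene to a furan.

Both the ethyl member and the 3-fluorophenyl member are built on the same bridged core, and a synthetic chemist can read the two as one drawing. Each molecule is a six-membered carbon ring spanned by a single oxygen bridge, with two carbon-carbon double bonds in that ring. The oxygen joins the two bridgehead carbons, C2 and C6. One double bond, between C3 and C4, has a hydrogen on each carbon. The other, between C5 and C7, has a trifluoromethyl group on each carbon. C3 is bonded to C6 and C4 to C2, while C7 is bonded to C6 and C5 to C2.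

In both members two bonds break, C6-C3 and C2-C4, and no bond forms between atoms that were apart. These two cuts release C3 and C4 as acetylene, joined by a triple bond. The remaining core atoms, the oxygen with C2, C5, C7 and C6, make up the furan ring, which keeps a hydrogen on C2 and the trifluoromethyl groups on C5 and C7.

The one group that differs is the substituent on C6: an ethyl chain in the ethyl member, a 3-fluorophenyl ring in the 3-fluorophenyl member. It stands directly on an atom of the breaking bond C6-C3, and it stays on C6 in the furan. In the 3-fluorophenyl member the fluorine sits meta to the ring carbon bonded to C6.

The energies in both media rest on the geometries optimised in the gas phase; a gap is called only where it is larger than 1.0 kcal/mol; the two barriers have one kind of zero: the reactant at its lowest located minimum; the numbers compared are electronic energies at B3LYP-D3(BJ)/def2-SVP.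

For the ethyl member the barrier in the gas phase is 35.2 kcal/mol, for the 3-fluorophenyl member it is 34.0 kcal/mol; the 3-fluorophenyl member's is the lower by 1.2 kcal/mol.

In a conductor-like polarizable continuum model of acetonitrile the calculation gives 34.8 kcal/mol for the ethyl member and 34.2 kcal/mol for the 3-fluorophenyl member: 0.6 kcal/mol apart, and so too close to call.

The barriers move by -0.4 kcal/mol for the ethyl member and by +0.2 kcal/mol for the 3-fluorophenyl member between the gas phase and the conductor-like model of acetonitrile; the gap, the 3-fluorophenyl member's barrier less the ethyl member's, goes from -1.2 kcal/mol to -0.6 kcal/mol: a move of 0.6 kcal/mol.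

Among 202 counted pairs that 157 reactions of the class form, by size, the median move is 0.2 kcal/mol for a barrier and 0.3 kcal/mol for a gap, and eight gaps of ten move by 0.5 kcal/mol or less; counted over the 95 pairs whose gap is called in the gas phase: the same order in the conductor-like model of acetonitrile in 90, the other order in none, too close to call in 5; this pair is one of those counted.

When a further pair of the class is taken up, the estimate of the gap in the conductor-like model of acetonitrile is the gap in the gas phase, to within 0.5 kcal/mol in eight cases of ten; a single barrier moves no further here than a gap: 0.2 kcal/mol in the median against 0.3 kcal/mol; how true the continuum model is lies outside these numbers.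

Here the gap moves by 0.6 kcal/mol and so lies beyond the 0.5 kcal/mol that eight of ten keep; and the order that is called in the gas phase cannot be called in the conductor-like model of acetonitrile.

How often such an estimate holds was counted on some computed cases of the class; for further cases it may hold less often.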